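`c1(=O)[c:2]([c:1]([c:7]([c:12]([nH]1)C)[C:6](=[O:11])Nc1ccccc1)-[c:9]1[c:8](ccc[cH:4]1)[Br:5])[C:10]#N`

I begin at the methyl group on C12. From there I step round the six-membered ring: a nitrogen with its hydrogen, a ring carbonyl, then C2, then C1. I stop at C1. C1-C9 is the moving bond, and C9 belongs to a six-membered aromatic ring that carries the bromine. The step is the passage of two linked aromatic rings through a common plane. What gives me the numbers? The origin of energies and structures is a neural network potential, OrbMol v2. I also note the other branch: C6 carries O11 and a nitrogen bearing a phenyl ring. Of the four atoms beside the axis, C7 bears an acyl carbon, C2 bears a cyano group, C4 bears a hydrogen and C8 bears a bromine. In the flat form C2 lines up with C4, and C7 with C8. Only this passage was computed, not the one that brings C2 past C8.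

The forecaster saw only the drawing and reasoned from it. With three groups flanking the axis, the forecaster took the rings to start nearly perpendicular, with little overlap to lose or gain, and allowed a small departure through a weak contact between amide and bromine. Cyano against hydrogen looked like a slim pairing that cost only moderately. The real price, in the forecaster's view, lay on the other side, where the bromine on C8 had to slide past the carbonyl carbon C6. The amide could turn edge-on to the pyridone ring, but the methyl on C12 buttressed it from behind and kept it from splaying outward. Both rings then had to bend and the central bond had to stretch. The forecaster put the barrier above that of a simpler bromo biaryl with two ortho groups, and ample to hold the two forms apart.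

Now I open the calculation. Barriers count from the starting form, as gas-phase electronic energy. I find a saddle point 37.9 kcal/mol above the start. The barrier is that of a single starting conformer. For the barrier the guess came to 28.0 kcal/mol, 9.9 kcal/mol too low. What was the model taught? The potential aims to copy ωB97M-V in def2-TZVPD. The end lies 1.2 kcal/mol above the start. I also read off a return barrier of 36.7 kcal/mol.

Now the geometry. At the top of the barrier the angle between the two ring planes comes to 16°; it is about 80° in the starting form and about 70° in the final form. At the top of the barrier the torsion C2-C1-C9-C8 comes to 167°. I turn to the contacts. Where C2 passes C4, C10···H4 closes to 2.11 Å at the top of the barrier. At the top of the barrier, where C7 meets C8, C6···Br5 is down to 2.89 Å. In the starting form C1-C9 is 1.49 Å, at the top of the barrier 1.51 Å, in the final form 1.49 Å. At the top of the barrier the angle C1-C9-C8 comes to 131°; it is 123° in the starting form and 122° in the final form. The group joined through C7-C6 turns as well. One verdict remains. On the twist at the start the forecaster named 84°, which is about 4° too wide.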